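I start with the drawing. `CC/[CH:8]=[CH:6]/[CH+][C:7](OC)=[CH2:1]>>CC[C@H:8]1[CH2:1][C+:7](OC)C=[CH:6]1`

I read along the chain. C8 carries an ethyl group and is double-bonded to C6. C6 is joined to a carbon that bears the positive charge. That carbon is joined to C7. C7 carries a methoxy group and is double-bonded to C1, a methylene end. So the two ends of the chain are C1 and C8, and the ethyl group sits on one of them.

Now the product. The ring of the product as drawn has five carbons, and the methoxy oxygen stays outside it. The positive charge now stands on C7, the carbon with the methoxy group. The one new bond is clear: C1-C8 forms. C1-C7 drops to a single bond. C6-C8 drops to a single bond as well. The remaining double bond of the ring sits on C6 and the carbon that carried the charge in the reactant.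

As drawn, from left to right, this step is a 4 pi electrocyclic ring closure of a pentadienyl cation.

Three things are open. How high is the barrier? From where do I count it? What does it become when the same structures go to other levels?

I fix the convention now: energies are given in electronic energy at ωB97M-V/def2-TZVP//B3LYP-D3(BJ)/def2-SVP in the gas phase, unless something else is named, and a barrier is counted from the reactant at its lowest located minimum. On that count the calculation gives an 8.8 kcal/mol barrier in electronic energy above the reactant at its lowest located minimum at ωB97M-V/def2-TZVP//B3LYP-D3(BJ)/def2-SVP in the gas phase.

Next, the starting point. Is the lowest minimum of the reactant the only place to start? The path begins somewhere too. Counting along the path itself, I have a 1.6 kcal/mol barrier in electronic energy above the minimum at the reactant end of the path at ωB97M-V/def2-TZVP//B3LYP-D3(BJ)/def2-SVP in the gas phase.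

Now the level of theory. With the saddle point and the minima on both sides kept as optimised at B3LYP-D3(BJ)/def2-SVP, the barrier in electronic energy above the reactant at its lowest located minimum in the gas phase comes to 10.5 kcal/mol at B3LYP-D3(BJ)/def2-SVP, 10.4 kcal/mol at M06-2X/6-311+G(d,p), 9.4 kcal/mol at ωB97X-D/def2-SVP and 8.8 kcal/mol at ωB97M-V/def2-TZVP.

I take the shifts one at a time. Going from B3LYP-D3(BJ)/def2-SVP to M06-2X/6-311+G(d,p)//B3LYP-D3(BJ)/def2-SVP, in electronic energy in the gas phase, moves the barrier, counted from the reactant at its lowest located minimum, by 0.1 kcal/mol, which counts as about the same. Then the second one: going from B3LYP-D3(BJ)/def2-SVP to ωB97X-D/def2-SVP//B3LYP-D3(BJ)/def2-SVP, in electronic energy in the gas phase, lowers the barrier, counted from the reactant at its lowest located minimum, by 1.1 kcal/mol.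

Where does the step lead? The step shows a reaction energy in electronic energy between the minima at the two ends of the path at B3LYP-D3(BJ)/def2-SVP in the gas phase that comes to -35.7 kcal/mol. It also shows a reaction energy in electronic energy between the minima at the two ends of the path at ωB97M-V/def2-TZVP//B3LYP-D3(BJ)/def2-SVP in the gas phase that comes to -41.3 kcal/mol.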